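`C[C:8]1=[C:7](c2ccc(C#N)cc2)[O:4][C:3](=[O:10])[C:5]1=[O:2]`

I look at the drawing and read off the groups. C8 carries a methyl group. C7 carries a benzene ring with a cyano group para to the ring's point of attachment. O4 links C7 to C3. C3 carries the carbonyl oxygen O10, and C5 carries the carbonyl oxygen O2. C3 and C5 are direct neighbours. The reactant is a five-membered ring with one oxygen in it.

Now the step as drawn: `C[C:8]1=[C:7](c2ccc(C#N)cc2)[O:4][C:3](=[O:10])[C:5]1=[O:2]>>C[C:8]([C:7](c1ccc(C#N)cc1)=[O:4])=[C:5]=[O:2].[C-:3]#[O+:10]`.

I compare the two sides, bond by bond. O4-C3 breaks. C3-C5 breaks. That frees C3 with O10 as a separate molecule, `[C-]#[O+]`. The ring is gone. O4-C7 rises to a double bond. C8-C7 drops to a single bond. C5-C8 rises to a double bond. C3-O10 rises to a triple bond.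

As drawn, from left to right, this step is a loss of carbon monoxide from a furan-2,3-dione to an alpha-oxoketene.

Three questions are open now. How high is the saddle point above the reactant? How much does that height depend on the level of theory? Where does the step end in energy?

I fix my terms: barriers are counted from the reactant at its lowest located minimum; unless something else is named they are given in electronic energy, in the gas phase, at ωB97M-V/def2-TZVP//B3LYP-D3(BJ)/def2-SVP. In the calculation, this step has a barrier of 32.4 kcal/mol in electronic energy above the reactant at its lowest located minimum at ωB97M-V/def2-TZVP//B3LYP-D3(BJ)/def2-SVP in the gas phase.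

That answers for one level. Now I keep the geometries and change only the level of theory. With the saddle point and the minima on both sides kept as optimised at B3LYP-D3(BJ)/def2-SVP, the barrier in electronic energy above the reactant at its lowest located minimum in the gas phase comes to 34.9 kcal/mol at B3LYP-D3(BJ)/def2-SVP, 32.4 kcal/mol at M06-2X/6-311+G(d,p), 35.6 kcal/mol at M06-2X/6-31G(d), 33.8 kcal/mol at ωB97X-D/6-311+G(d,p) and 32.4 kcal/mol at ωB97M-V/def2-TZVP.

I take the shifts one at a time, each from the level of the geometry. In electronic energy in the gas phase, the change from B3LYP-D3(BJ)/def2-SVP to M06-2X/6-311+G(d,p)//B3LYP-D3(BJ)/def2-SVP lowers the barrier, counted from the reactant at its lowest located minimum, by 2.5 kcal/mol. I go on. In electronic energy in the gas phase, the change from B3LYP-D3(BJ)/def2-SVP to M06-2X/6-31G(d)//B3LYP-D3(BJ)/def2-SVP moves the barrier, counted from the reactant at its lowest located minimum, by 0.7 kcal/mol, which counts as about the same. One shift remains. In electronic energy in the gas phase, the change from B3LYP-D3(BJ)/def2-SVP to ωB97X-D/6-311+G(d,p)//B3LYP-D3(BJ)/def2-SVP lowers the barrier, counted from the reactant at its lowest located minimum, by 1.1 kcal/mol.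

Now the far end of the path. The step carries a 24.6 kcal/mol reaction energy in electronic energy between the minima at the two ends of the path at B3LYP-D3(BJ)/def2-SVP in the gas phase. The step also carries a 16.3 kcal/mol reaction energy in electronic energy between the minima at the two ends of the path at ωB97M-V/def2-TZVP//B3LYP-D3(BJ)/def2-SVP in the gas phase.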